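The bonds to be made and broken stand in the drawn reaction `CC(C)(c1ccc(Cl)cc1)[C:5]#[CH:1].C[S:8][OH:2]>>CC(C)(c1ccc(Cl)cc1)/[CH:5]=[CH:1]/[S@:8](C)=[O:2]`: C5-H2 and C1-S8 form, and O2-H2 breaks. The step drawn here, read from left to right, is a syn addition of a sulfenic acid to an alkyne over five centres, giving the vinyl sulfoxide. Partner A is `[CH:1]#[C:5]C(C)(C)c1ccc(Cl)cc1`, which bears C1 and C5, and partner B is `C[S:8][OH:2]`, which bears O2, H2 and S8.

The drawing fixes the surroundings of each reacting atom. C5 is the internal alkyne carbon and is joined to a quaternary carbon that bears two methyl groups and a para-chlorophenyl ring. C1 is the terminal alkyne carbon and keeps its own hydrogen. S8 carries a methyl group and is bonded to O2, and O2 carries H2. In the product, O2 is still on S8, now as the sulfoxide oxygen, while H2 has moved across to the internal carbon. Several questions are open at this stage. How long are the three bonds at the saddle point? How far has each one come? Does the transfer of the hydrogen run as one movement? Which partner gives electrons, and what does it cost to bend each partner into shape?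

The optimised transition state has C5-H2 at 1.46 Å and C1-S8 at 2.35 Å and O2-H2 at 1.16 Å at the transition state. The reference points for these distances are O2-H2 at 0.98 Å at the reactant end of the path, C5-H2 at 1.10 Å at the product end of the path and C1-S8 at 1.81 Å. For a measure of progress, charges are IAO charges and bond orders are Wiberg bond orders in the IAO basis, at B3LYP-D3(BJ)/def2-SVP. The saddle point carries a bond order of 0.35 for C5-H2 at the transition state, a bond order of 0.41 for C1-S8 and a bond order of 0.53 for O2-H2. C1-S8 has made 47% of its change in bond order. On the hydrogen's route, C5-H2 has made 36% of its change in bond order, and O2-H2 has made 37% of its change in bond order. The transfer itself is described plainly: at the transition state, O2-H2 and C5-H2 are about equally far along, and along the path O2-H2 and C5-H2 change together. For the step as a whole, along the path the bonds change in one stage. On average the three forming and breaking bonds stand at 40% of their change in bond order at the transition state, and this is an early transition state.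

Now the direction of electron flow. Among the frontier orbitals, the gap from the HOMO of partner B to the LUMO of partner A at B3LYP-D3(BJ)/def2-SVP, 5.5 eV, is smaller than the gap from the HOMO of partner A to the LUMO of partner B at B3LYP-D3(BJ)/def2-SVP, 6.6 eV. The charges on the sulfur can be read at both points of the path: the calculation places a charge of 0.32 e on S8 at the reactant end of the path and a charge of 0.64 e on S8 at the transition state. The internal alkyne carbon carries a charge of -0.02 e on C5 at the reactant end of the path and a charge of -0.17 e on C5 at the transition state.

The remaining questions concern energy. For these, unless something else is named, an energy here is an electronic energy at PBE0-D3(BJ)/def2-SVP on geometries from B3LYP-D3(BJ)/def2-SVP in the gas phase, and a barrier is counted from the separated molecules. What does the bending cost each partner? The electronic distortion energy of partner A at B3LYP-D3(BJ)/def2-SVP in the gas phase, 18.8 kcal/mol, and that of partner B, 18.6 kcal/mol, are about the same. Set against this cost is an electronic interaction energy of -28.3 kcal/mol between the two distorted partners at the transition state at B3LYP-D3(BJ)/def2-SVP in the gas phase. How high is the climb to the saddle point? The calculation arrives at a 6.4 kcal/mol barrier above the separated molecules, in electronic energy at PBE0-D3(BJ)/def2-SVP//B3LYP-D3(BJ)/def2-SVP in the gas phase. And where does the step end? It closes with a reaction energy of -30.8 kcal/mol between the separate, relaxed molecules of the two sides, in electronic energy at PBE0-D3(BJ)/def2-SVP//B3LYP-D3(BJ)/def2-SVP in the gas phase. With the geometries unchanged, a better level, ωB97M-V/def2-TZVP, gives this step a barrier of 15.0 kcal/mol.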